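Looking at `N[C@@:3]12[C@H]3[C@@H:8]4[C@@H]([C@@H:7]41)[C@:6]32N` going to `N[C:3]1=[CH:7][C@@H]2[C@@H:8]3[C@H]1[C@:6]23N`, the forecaster thought at once of a saturated cage opening into a less compact one. Let us put the drawn facts on the board. C3 and C6 each carry an amino group and are bonded to one another. C3 is also bonded to C7, and C7 to C8. The step asks that C6-C3 breaks, that C7-C8 breaks, and that C6-C8 forms. In the product C3-C7 is drawn as a double bond, with the amino group still on C3. The four reacting atoms, C3, C6, C8 and C7, make up a ring of four.

Now the reasoning from the structures alone. The forecaster reasoned that the product should lie well below the reactant in energy. It reasoned that a rearrangement with two bonds breaking and one forming in a saturated cage would have no smooth pathway, so the barrier should be high. The forecaster argued that the amino group on C3 would stabilise the character developing there as the bond to C6 lengthens, and that the one on C6 would do the same for the migrating centre, so the barrier should come down somewhat. Because the forecaster expected so much energy to be released, it expected the transition state to stand on the reactant side. For C6-C8 the forecaster pictured a distance that starts as the diagonal of a four-membered ring, so it should still be long at the transition state. For C7-C8 the forecaster expected only a moderate stretch.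

We turn to what the calculation gives, geometry to begin with. The starting point has C6-C3 measuring 1.51 Å at the reactant end of the path and C7-C8 measuring 1.52 Å. At the saddle point the calculation gives 2.14 Å for C6-C8 and 2.00 Å for C6-C3 and 1.93 Å for C7-C8 at the transition state. The mode that carries the molecule over it has a single imaginary frequency of 702i cm-1. Which bond moves in that mode? The calculation says that of the stretching of the three forming and breaking bonds in the imaginary mode, C7-C8 makes up 72%, and that of the stretching of the three forming and breaking bonds in the imaginary mode, C6-C8 makes up 2%.

How far has each bond come? A word on conventions: the charges are IAO charges and the bond orders are of Wiberg's kind, in the IAO basis, at B3LYP-D3(BJ)/def2-SVP. With that settled, the calculation finds that C6-C3 has covered 52% of the way to its product bond order at the transition state, and that C7-C8 has covered 34% of the way to its product bond order. For the new bond, C6-C8 has covered 23% of the way to its product bond order. As for C3-C7, the calculation gives a C3-C7 bond order of 1.21. Over the set, on average the three forming and breaking bonds stand at 36% of their change in bond order. On the shape of the path, the path runs in one stage.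

Now we need energies, and again a convention: unless something else is named, an energy here is an electronic energy at ωB97M-V/def2-TZVP on geometries from B3LYP-D3(BJ)/def2-SVP in the gas phase, and a barrier is counted from the minimum at the reactant end of the path. The calculation gives a 42.3 kcal/mol barrier in electronic energy above the minimum at the reactant end of the path at ωB97M-V/def2-TZVP//B3LYP-D3(BJ)/def2-SVP in the gas phase. Across the whole step it gives a reaction energy of -38.6 kcal/mol in electronic energy between the minima at the two ends of the path at ωB97M-V/def2-TZVP//B3LYP-D3(BJ)/def2-SVP in the gas phase.

That leaves us to go through the items one by one. On the barrier: the blind forecast of 30.0 kcal/mol for the barrier in electronic energy above the minimum at the reactant end of the path at ωB97M-V/def2-TZVP//B3LYP-D3(BJ)/def2-SVP in the gas phase came out 12.3 kcal/mol too low. On the place of the transition state: the blind forecast that the transition state would be early holds: the transition state is early. On the forming bond: the blind forecast of 1.95 Å for C6-C8 at the transition state came out 0.19 Å too short. On the breaking bond between C7 and C8: the forecast of 2.05 Å for C7-C8 came out 0.12 Å too long, which counts as a hit.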